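`C=C/[CH:8]=[CH:5]\[CH:4]=[CH:1]/[CH2:3]c1ccoc1>>C=C[CH2:8]/[CH:5]=[CH:4]\[CH:1]=[CH:3]\c1ccoc1`

`C=C/[CH:8]=[CH:5]\[CH:4]=[CH:1]/[CH2:3]Cc1ccccc1>>C=C[CH2:8]/[CH:5]=[CH:4]\[CH:1]=[CH:3]\Cc1ccccc1`

One class holds both reactions shown: taken from left to right as drawn, either one is a [1,5]-sigmatropic hydrogen shift.

The 3-furyl member and the benzyl member share one open carbon chain, its atoms running C3, C1, C4, C5, C8, with a vinyl group attached at C8. The left-hand side of each reaction is a triene, in which C3 is a methylene carbon bearing H3 and the group that varies. The right-hand side of each is an isomer of that triene, in which the methylene carbon is C8, bearing H3 and the vinyl group, and C3 is a doubly bonded carbon with one hydrogen. The right-hand side has the H3-C8 bond, which is absent on the left-hand side, and the H3-C3 bond is gone. C3-C1 and C4-C5 rise to double bonds; C1-C4 and C5-C8 drop to single bonds. The one group that is changed stands on C3, an atom whose bonds change, on both sides of both reactions. In the 3-furyl member, a carbon of the furan ring is bonded directly to C3. In the benzyl member, a methylene carbon is bonded to C3, and the phenyl ring is attached to that methylene carbon, one atom away from C3.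

Gas phase and electronic energy are common to the four reaction energies; a difference of 1.0 kcal/mol or less is too close to call; above that, the lower reaction energy is the more negative or less positive one; both reaction energies are defined alike: the difference between the reactant and the product, each at its lowest located minimum, with the left-hand side subtracted; at neither level is a structure relaxed again: reactants and products stand as optimised at B3LYP-D3(BJ)/def2-SVP. The 3-furyl member's reaction energy at B3LYP/def2-SVP amounts to -0.5 kcal/mol, the benzyl member's to 2.3 kcal/mol: the 3-furyl member is lower in reaction energy by 2.8 kcal/mol. For the reaction energy at B3LYP-D3(BJ)/def2-SVP the calculation returns 0.1 kcal/mol for the 3-furyl member and 6.8 kcal/mol for the benzyl member; the two differ by 6.7 kcal/mol, with the 3-furyl member the lower. Run the benzyl member's reaction forwards and the 3-furyl member's backwards, on paper: the energy of that exchange is the benzyl member's reaction energy less the 3-furyl member's. Putting B3LYP-D3(BJ)/def2-SVP in place of B3LYP/def2-SVP shifts the 3-furyl member's reaction energy by +0.6 kcal/mol and the benzyl member's by +4.5 kcal/mol; the difference reads +2.8 kcal/mol at B3LYP/def2-SVP and +6.7 kcal/mol at B3LYP-D3(BJ)/def2-SVP and so changes by 3.9 kcal/mol. From 139 reactions of this class 243 pairs were formed and counted: signs aside, the median is 0.7 kcal/mol for a reaction energy's shift and 0.4 kcal/mol for a difference's change, and 1.1 kcal/mol bounds the change in eight pairs out of ten; 134 pairs can be ranked at B3LYP/def2-SVP, and at B3LYP-D3(BJ)/def2-SVP the ranking is unchanged in 117, reversed in 2 and lost, as too close, in 15; this pair is one of the pairs counted for the class. On a further pair from this class, carry the difference at B3LYP/def2-SVP over unchanged; eight times out of ten the difference at B3LYP-D3(BJ)/def2-SVP lies within 1.1 kcal/mol of that; of the 134 ranked pairs the ranking survives in 117; a difference changes by 0.4 kcal/mol in the median, a reaction energy on its own shifts by 0.7 kcal/mol: more, though not twice as much; whether either level is right in itself, these counts do not say. This pair: a change of 3.9 kcal/mol in the difference, outside the 1.1 kcal/mol that covers eight pairs in ten; and the 3-furyl member keeps the lower reaction energy from B3LYP/def2-SVP to B3LYP-D3(BJ)/def2-SVP.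

How often such an estimate holds was counted on some computed cases of the class; for further cases it may hold less often.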